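The groups at the reacting atoms can be read off the reaction as drawn, `c1ccc([C:2]([CH:10]=[C:1]=[O:7])=[O:5])cc1.C[C:3]#[C:6]C>>C[c:3]1[o:5][c:2](-c2ccccc2)[cH:10][c:1](=[O:7])[c:6]1C`. A phenyl ring stands on C2, the carbonyl carbon of the alpha-oxoketene `[O:7]=[C:1]=[CH:10][C:2](=[O:5])c1ccccc1`, and a single hydrogen stands on C10, the carbon between C2 and the ketene carbon C1. In the alkyne `C[C:3]#[C:6]C`, each of the two triply bonded carbons, C3 and C6, bears a methyl group. The step drawn here, read from left to right, is a [4+2] cycloaddition of an alpha-oxoketene with an alkyne to a 4H-pyran-4-one.

The alpha-oxoketene brings a chain of four heavy atoms into the step: O5 is double-bonded to C2, C2 is singly bonded to C10, and C10 is double-bonded to C1, which also carries O7 through a double bond. The ends of this chain are O5 and C1. The alkyne brings its two carbons, C3 and C6. Two bonds form: O5-C3 joins the carbonyl oxygen to one alkyne carbon, and C1-C6 joins the ketene carbon to the other. Within the alpha-oxoketene, O5-C2 drops to a single bond, C10-C1 drops to a single bond, and C2-C10 rises to a double bond. In the alkyne, the triple bond C3-C6 becomes a double bond. The product `C[c:3]1[o:5][c:2](-c2ccccc2)[cH:10][c:1](=[O:7])[c:6]1C` has a new six-membered ring of O5, C3, C6, C1, C10 and C2, in which O5 now bears C3 as well as C2, and C1 is a ring carbonyl carbon with O7 outside the ring.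

Geometries from B3LYP-D3(BJ)/def2-SVP; on them electronic energies in the gas phase, barriers from the separated molecules. 22.1 kcal/mol at M06-2X/def2-TZVP, 21.0 kcal/mol at ωB97M-V/def2-TZVP: this step's barrier moves by -1.1 kcal/mol between the two. In its class, 127 steps computed alike, the same change comes to -1.0 kcal/mol in the median and to between -1.6 kcal/mol and -0.3 kcal/mol in eight of ten: this step lies inside that span. The barrier at M06-2X/def2-TZVP with the class's median added came within 0.7 kcal/mol of the barrier at ωB97M-V/def2-TZVP in eight of ten or more of these steps: allow for as much on a next step of the class. For this step too the sum came within the allowance: 21.1 kcal/mol, 0.1 kcal/mol from its barrier at ωB97M-V/def2-TZVP; without the median added the miss is 1.1 kcal/mol; this step is itself among the 127 steps counted.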